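`O=[S@:8](c1ccc(Cl)cc1)[O:2][CH2:3][CH:6]=[CH2:4]`

In the sulfinate on the left, sulfur S8 carries a para-chlorophenyl ring, a doubly bonded oxygen and the singly bonded oxygen O2, and its configuration is drawn as defined. O2 bears the allyl chain: methylene carbon C3, methine carbon C6 and terminal methylene carbon C4, with C4 and C6 joined by the double bond. The reaction as drawn is `O=[S@:8](c1ccc(Cl)cc1)[O:2][CH2:3][CH:6]=[CH2:4]>>O=[S@@:8](c1ccc(Cl)cc1)([CH2:4][CH:6]=[CH2:3])=[O:2]`. The step drawn here, read from left to right, is a [2,3] rearrangement of an allyl sulfinate to an allyl sulfone. The bond C4-S8 forms, joining sulfur to the terminal carbon of the chain, and C3-O2 breaks. C4-C6 drops to a single bond, while C6-C3 rises to a double bond and O2-S8 rises to a double bond. At the saddle point the reacting atoms S8, O2, C3, C6 and C4 form a ring of five atoms. In the product, S8 bears two doubly bonded oxygens, the para-chlorophenyl ring and the methylene carbon C4, and C3 is the new terminal methylene carbon of the alkene. On geometries from B3LYP-D3(BJ)/def2-SVP throughout: electronic energies in the gas phase, with barriers from the reactant at its lowest located minimum. Between B3LYP-D3(BJ)/def2-SVP and B3LYP-D3(BJ)/def2-TZVP this step's barrier moves by -6.1 kcal/mol: from 35.3 kcal/mol to 29.2 kcal/mol. Of its class 38 steps are computed alike: for them that move has a median of -7.2 kcal/mol, and eight of ten lie between -7.8 kcal/mol and -6.3 kcal/mol: this step lies over the upper end of that span. The barrier at B3LYP-D3(BJ)/def2-TZVP of a next step computed alike is estimated by its barrier at B3LYP-D3(BJ)/def2-SVP with the class's median added, give or take 0.9 kcal/mol: it held in eight of ten or more of these steps. On this step itself the barrier at B3LYP-D3(BJ)/def2-SVP lies 6.1 kcal/mol from the one at B3LYP-D3(BJ)/def2-TZVP; the median added brings it to 28.1 kcal/mol, 1.1 kcal/mol away: outside the allowance. This step does not belong to the 38 steps counted.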